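The bond to make in `C/[C:9]([N:6]=[N+:2]=[N-:5])=[N:3]\c1ccc(C2CC2)cc1>>C[c:9]1[n:6][n:2][n:5][n:3]1-c1ccc(C2CC2)cc1` is N3-N5, and no bond has to break outright. C9-N6, N3-C9 and N2-N5 stay in place while their bond orders change, and by bond order is meant the Wiberg bond order in the IAO basis, by charge the IAO charge. As drawn, from left to right, this step is an azide-tetrazole ring closure.

Reading the left side atom by atom. C9 carries the methyl group and is drawn double to N3 and single to N6. N3 carries the phenyl ring, and that ring has a cyclopropyl group at its para position. From N6 the azide chain runs on through N2, the central nitrogen with the formal plus charge, to N5, the terminal nitrogen with the formal minus charge. N3 and N5 share no bond on this side. N3 has only C9 and the phenyl ring as neighbours. On the right side N5 is bonded to N3. The product as drawn has a five-membered ring of one carbon and four nitrogens, with the methyl group and the phenyl ring on neighbouring ring atoms. The phenyl ring and its cyclopropyl group are drawn the same on both sides, and so is the methyl group. The atoms to watch are therefore N3 and N5.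

From here on the numbers come from the calculation. A note to self: unless something else is named, an energy here is an electronic energy at B3LYP-D3(BJ)/def2-SVP in the gas phase, and a barrier is counted from the minimum at the reactant end of the path.

In how many stages does the path run? The path runs in one stage.

Where does the transition state lie? The transition state lies at 32% of the stretch of the path in which the bonds change, and judged by how far the bond changes have come, the transition state is early.

How far apart do N3 and N5 stand there? At 32% of the stretch of the path in which the bonds change the electronic energy at B3LYP-D3(BJ)/def2-SVP in the gas phase is 13.8 kcal/mol above the minimum at the reactant end of the path, with N3-N5 at 2.18 Å (bond order 0.32).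

How high is the barrier? The calculation gives a 13.8 kcal/mol barrier in electronic energy above the minimum at the reactant end of the path at B3LYP-D3(BJ)/def2-SVP in the gas phase. Beside it stands a 14.6 kcal/mol barrier in electronic energy above the minimum at the reactant end of the path at ωB97M-V/def2-TZVP//B3LYP-D3(BJ)/def2-SVP in the gas phase.

Where along the path does N3-N5 reach the middle of its change? N3-N5 reaches half of its change at 58% of the stretch of the path in which the bonds change.

Next to look at: N3-N5 again. At 98% of the stretch of the path in which the bonds change the electronic energy at B3LYP-D3(BJ)/def2-SVP in the gas phase is 6.8 kcal/mol below the minimum at the reactant end of the path, with N3-N5 at 1.43 Å (bond order 1.11).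

At 98% of that stretch the path is not yet at its end: the energy there lies 5.8 kcal/mol above the minimum at the product end of the path. The step has a reaction energy of -12.6 kcal/mol in electronic energy between the minima at the two ends of the path at B3LYP-D3(BJ)/def2-SVP in the gas phase.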